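`C[CH:7]=[N+:4]=[N-:2].C/[N:1]=[CH:5]/CCC#N`

The ring of reacting atoms at the saddle point has five members, C7, N4, N2, N1 and C5, and they carry these labels in the reaction as drawn: `C[CH:7]=[N+:4]=[N-:2].C/[N:1]=[CH:5]/CCC#N>>C[C@@H:7]1[N:4]=[N:2][N:1](C)[C@H:5]1CCC#N`. As drawn, from left to right, this step is a 1,3-dipolar cycloaddition of a diazo compound to an imine.

The diazo compound `C[CH:7]=[N+:4]=[N-:2]` supplies three of these atoms, as a chain. C7 carries a methyl group and one hydrogen and is double-bonded to N4; N4 bears the formal positive charge and is double-bonded to the end atom N2, which bears the formal negative charge. The imine `C/[N:1]=[CH:5]/CCC#N` supplies the other two atoms. N1 carries a methyl group and is double-bonded to C5, and C5 carries one hydrogen and a chain of two methylene groups that ends in the cyano group. The cyano group is not among the five reacting atoms, and none of its bonds changes.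

Two bonds form in this step, each between an atom of the diazo compound and an atom of the imine: C7-C5 forms between the two carbons, and N2-N1 forms between the two nitrogens. C7-N4 drops to a single bond, and C5-N1 drops to a single bond. Between N4 and N2 a double bond is drawn on both sides of the arrow.

The product `C[C@@H:7]1[N:4]=[N:2][N:1](C)[C@H:5]1CCC#N` has a new ring of five atoms, three nitrogens in a row and two carbons, and it carries no formal charge. N1 now bears its methyl group, N2 and C5. C7 and C5 are now stereocentres, each with one hydrogen, and both are drawn with a defined configuration.

Counted from the separated molecules; in this class two molecules meet at the saddle point; all at B3LYP-D3(BJ)/def2-SVP, geometries and harmonic frequencies too, as ideal gases at 298.15 K and 1 atm each. Added here are the changes in zero-point energy and thermal enthalpy and the entropy term, which is minus the temperature times the change in entropy. The barrier goes from 14.1 kcal/mol in electronic energy to 28.6 kcal/mol in free energy: by +14.5 kcal/mol. By itself the entropy term is +13.7 kcal/mol: two molecules that moved freely are one unit at the saddle point, and that motion is now vibration. 54 reactions of the class are counted: their median correction is +14.7 kcal/mol, and four of five run from +13.8 kcal/mol to +15.8 kcal/mol; here it lies inside that range. Adding 14.7 kcal/mol to the electronic barrier of each of these reactions gave the one in free energy to within 1.1 kcal/mol in at least four cases in five: the margin to keep. Here: 28.8 kcal/mol by the sum, 28.6 kcal/mol by the calculation: 0.2 kcal/mol apart, inside the margin.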